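Look first at the groups in the drawing, all of you: `C[C:7](=[CH2:4])[N-:8][N+:6]#[C:1]c1cc(F)cc(F)c1>>C[C:7]1=[N:8][N:6]=[C:1](c2cc(F)cc(F)c2)[CH2:4]1`. What sits on C1? A phenyl ring with two fluorine atoms, and C1 is triply bonded to N6, which carries the positive charge. And at the other end of the chain? C4 is a methylene end, double-bonded to C7. C7 also bears a methyl group and is joined to N8, which carries the negative charge.

The step drawn here, read from left to right, is a 1,5-electrocyclisation of an N-vinyl nitrile imine.

Which bond has to form? C1-C4 forms, and that closes the ring. Count the ring in the product and you get five atoms: C7, N8, N6, C1 and C4. In the drawing, C7-C4 drops to a single bond and N8-C7 rises to a double bond. C1-N6 is drawn triple on the left and double on the right.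

The saddle point and the minima on both sides were optimised at B3LYP-D3(BJ)/def2-SVP. Every other level you meet today is a single point on those structures. So two questions are open. How high is the barrier at each level? And by how much does each number differ from the one at the level of the geometry?

Before any energy, fix the terms. The setting, unless another is named: electronic energy, B3LYP-D3(BJ)/def2-SVP, the gas phase; a barrier is measured from the reactant at its lowest located minimum. Start with the level of the geometry, where the step has to clear a 17.3 kcal/mol barrier at B3LYP-D3(BJ)/def2-SVP in the gas phase, in electronic energy, above the reactant at its lowest located minimum. The first single point on those structures gives a 16.3 kcal/mol barrier at B3LYP/6-31G(d)//B3LYP-D3(BJ)/def2-SVP in the gas phase, in electronic energy, above the reactant at its lowest located minimum. The second single point gives a 13.5 kcal/mol barrier at ωB97M-V/def2-TZVP//B3LYP-D3(BJ)/def2-SVP in the gas phase, in electronic energy, above the reactant at its lowest located minimum.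

Now the product side, with the three levels in the same order. What does the whole step come to? The calculation has a reaction energy of -41.2 kcal/mol at B3LYP-D3(BJ)/def2-SVP in the gas phase, in electronic energy, between the reactant and the product, each at its lowest located minimum. Next comes a reaction energy of -44.0 kcal/mol at B3LYP/6-31G(d)//B3LYP-D3(BJ)/def2-SVP in the gas phase, in electronic energy, between the reactant and the product, each at its lowest located minimum. The third entry is a reaction energy of -52.9 kcal/mol at ωB97M-V/def2-TZVP//B3LYP-D3(BJ)/def2-SVP in the gas phase, in electronic energy, between the reactant and the product, each at its lowest located minimum.

That leaves the second question, the shift of the barrier against the level of the geometry. Going from B3LYP-D3(BJ)/def2-SVP to ωB97M-V/def2-TZVP//B3LYP-D3(BJ)/def2-SVP, in electronic energy in the gas phase, lowers the barrier, counted from the reactant at its lowest located minimum, by 3.8 kcal/mol.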